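Exam question: in the step `C[C:7](=N)[CH3:9].O[OH:3]>>[CH4:9].[H]/N=[C:7](/C)[O:3]O`, which bonds change between which atoms, and what barrier belongs to it? C7 is the imine carbon of `C[C:7]([CH3:9])=N`: it bears an unlabelled methyl group, the methyl group C9, and a double bond to a nitrogen that carries one hydrogen. O3 is one of the two oxygens of hydrogen peroxide, `O[OH:3]`: it bears H3 and a single bond to the other oxygen, which carries a hydrogen of its own. The steps of one class all share one pattern of changing bonds between the same elements; in this step a carbon-hydrogen bond forms, a carbon-oxygen bond forms, a carbon-carbon bond breaks and a hydrogen-oxygen bond breaks; the members are steps that start from two molecules, taken from a public data set and computed anew. Of a structure only the changing bonds, and which of them have an atom in common, decide on membership; 10 non-hydrogen atoms is the largest member's size. In this step two bonds break and two form, and each molecule contributes one of the bonds that break. C9-C7 breaks, and the imine carbon parts with the methyl group C9. O3-H3 breaks, and the peroxide oxygen parts with its hydrogen. At the saddle point the reacting atoms C7, C9, H3 and O3 form a ring of four atoms. C9-H3 forms, and C9, which carries three hydrogens in the imine, holds a fourth in methane, `[CH4:9]`. C7-O3 forms, and the other product, `[H]/N=[C:7](/C)[O:3]O`, has a hydroperoxy group on C7 through O3, where the imine had C9. B3LYP-D3(BJ)/def2-SVP for energies, geometries and harmonic frequencies alike, ideal gases at 298.15 K and 1 atm each; in this class two molecules meet at the saddle point, and barriers count from the separated molecules. From electronic to Gibbs free energy a barrier adds three changes: zero-point energy, thermal enthalpy, and entropy times minus the temperature. For this step the calculation gives 66.4 kcal/mol in electronic energy and 73.2 kcal/mol in free energy: its correction is +6.8 kcal/mol. At the saddle point the two partners travel and tumble as one body; the free motion that is lost shows in the entropy term, +10.9 kcal/mol by itself. +7.8 kcal/mol is the median correction over 66 of the class's steps, and +6.5 kcal/mol to +9.8 kcal/mol holds four in five of them; the step told here lies inside that range. For a further step of the class: its electronic barrier plus 7.8 kcal/mol, margin 2.0 kcal/mol: enough in at least four of five counted steps. For this step the sum is 74.2 kcal/mol, the computed barrier 73.2 kcal/mol: a gap of 1.0 kcal/mol, inside the margin. B3LYP-D3(BJ)/def2-SVP puts this step's electronic barrier too low: on the same geometries ωB97M-V/def2-TZVP gives 75.7 kcal/mol.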